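Before any number is trusted, what do the drawn structures say? The reactant `N#C/[CH:6]=[CH:2]\[O:1][CH2:5][CH:4]=[CH2:7]` is an allyl vinyl ether. O1 links the methylene carbon C5 to the vinylic carbon C2. C2 is doubly bonded to C6, and C6 carries the cyano group. On the allyl side C5 is joined to C4, and C4 is doubly bonded to the terminal methylene carbon C7. The product `N#C[C@H:6]([CH2:7][CH:4]=[CH2:5])[CH:2]=[O:1]` is an aldehyde in which C6 still holds the cyano group and is now a stereocentre.

Which bonds have to change to get from one to the other? C6-C7 forms and O1-C5 breaks. C2-O1 rises to a double bond, as does C5-C4, whereas C6-C2 drops to a single bond, and C4-C7 likewise. At the saddle point the reacting atoms form a ring of six atoms, and its shape is a boat. The geometries of the saddle point and of the minima on both sides were optimised at B3LYP-D3(BJ)/def2-SVP in the gas phase; every other level named below is a single point on them.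

How high is the barrier, and how does the number depend on the level that is asked? A convention has to be fixed beforehand: unless something else is named, an energy here is an electronic energy at B3LYP-D3(BJ)/def2-SVP in the gas phase, and a barrier is counted from the reactant at its lowest located minimum. At the geometry's own level the step has a barrier of 30.9 kcal/mol in electronic energy above the reactant at its lowest located minimum at B3LYP-D3(BJ)/def2-SVP in the gas phase. And what is released? The same calculation yields a -9.7 kcal/mol reaction energy in electronic energy between the separate, relaxed molecules of the two sides at B3LYP-D3(BJ)/def2-SVP in the gas phase.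

What does the related level with another basis set say? Here the result is a barrier of 31.6 kcal/mol in electronic energy above the reactant at its lowest located minimum at B3LYP/6-31G(d)//B3LYP-D3(BJ)/def2-SVP in the gas phase, beside a -10.3 kcal/mol reaction energy in electronic energy between the separate, relaxed molecules of the two sides at B3LYP/6-31G(d)//B3LYP-D3(BJ)/def2-SVP in the gas phase. As for the shift, going from B3LYP-D3(BJ)/def2-SVP to B3LYP/6-31G(d)//B3LYP-D3(BJ)/def2-SVP, in electronic energy in the gas phase, moves the barrier, counted from the reactant at its lowest located minimum, by 0.8 kcal/mol, which counts as about the same.

That leaves the third level. It assigns to this step a barrier of 36.9 kcal/mol in electronic energy above the reactant at its lowest located minimum at M06-2X/6-311+G(d,p)//B3LYP-D3(BJ)/def2-SVP in the gas phase, and with it comes a -11.7 kcal/mol reaction energy in electronic energy between the separate, relaxed molecules of the two sides at M06-2X/6-311+G(d,p)//B3LYP-D3(BJ)/def2-SVP in the gas phase. How large is the difference against the geometry's own level? Going from B3LYP-D3(BJ)/def2-SVP to M06-2X/6-311+G(d,p)//B3LYP-D3(BJ)/def2-SVP, in electronic energy in the gas phase, raises the barrier, counted from the reactant at its lowest located minimum, by 6.0 kcal/mol.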